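The bonds to be made and broken in `CC(C)C[c:4]1[n:10][n:11][cH:3][n:5][n:2]1.[CH:6]#[CH:9]>>CC(C)C[C@:4]12[N:10]=[N:11][C@H:3]([N:5]=[N:2]1)[CH:9]=[CH:6]2` are read from the labels: C4-C6 and C3-C9 are new, and the atom pairs bonded on the left all stay bonded on the right.

The step drawn here, read from left to right, is a Diels-Alder reaction of an azine with an alkyne.

What are the two molecules on the left? The azine `CC(C)C[c:4]1[n:10][n:11][cH:3][n:5][n:2]1` is a six-membered ring of two carbons and four nitrogens, running C4, N10, N11, C3, N5, N2 and back to C4. The alkyne `[CH:6]#[CH:9]` is ethyne, with C6 and C9 joined by a triple bond.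

What stands on the right? The product `CC(C)C[C@:4]12[CH:6]=[CH:9][C@H:3]([N:11]=[N:10]1)[N:5]=[N:2]2` is a bicycle with C4 and C3 as its bridgeheads. Three bridges of two atoms each link them: N10 and N11, N2 and N5, C6 and C9.

Which bonds change their drawn order? C4-N2, C4-N10, N5-C3 and N11-C3 each drop to a single bond. N2-N5 and N10-N11 each rise to a double bond. C6-C9 drops to a double bond.

What sits at the reacting atoms? C4 carries an isobutyl group, joined through its methylene carbon, and C3 carries a hydrogen. C6 and C9 carry one hydrogen each.

The two levels differ in how the energy is computed, not in the structures: the geometries are those of B3LYP-D3(BJ)/def2-SVP; each reaction energy is taken between the separate, relaxed molecules of the two sides; electronic energies in the gas phase are used throughout.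

At B3LYP/def2-SVP this step's reaction energy is -33.8 kcal/mol; at B3LYP-D3(BJ)/def2-SVP it is -40.8 kcal/mol; the shift is -7.0 kcal/mol.

Over 182 counted steps of this class, the shift has a median of -8.8 kcal/mol, eight of ten from -11.0 kcal/mol to -6.9 kcal/mol; this step is among those counted and lies inside that span.

For a further step in this class, take 8.8 kcal/mol off the value at B3LYP/def2-SVP, and the result estimates that step's reaction energy at B3LYP-D3(BJ)/def2-SVP, allowing 2.2 kcal/mol (how far that span reaches from its median); the margin is on the shift between the two levels alone, not on how accurate either level is.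

Applied to this step, the rule turns -33.8 kcal/mol into -42.6 kcal/mol (less 8.8 kcal/mol); at B3LYP-D3(BJ)/def2-SVP the calculation gives -40.8 kcal/mol; the difference, 1.8 kcal/mol, is inside the margin; the rule aside, 7.0 kcal/mol separates the value at B3LYP/def2-SVP from the value at B3LYP-D3(BJ)/def2-SVP.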